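`CCO[C:7]1=[CH:1][C@@H:9]2O[C@H:4]1[CH:6]=[CH:5]2>>CCO[c:7]1[cH:1][cH:9]o[cH:4]1.[CH:5]#[CH:6]`

`Fc1cc(F)cc([C:7]2=[CH:1][C@@H:9]3O[C@H:4]2[CH:6]=[CH:5]3)c1>>Fc1cc(F)cc(-[c:7]2[cH:1][cH:9]o[cH:4]2)c1.[CH:5]#[CH:6]`

Each of the two reactions drawn here, read from left to right, is a retro-Diels-Alder loss of an alkyne from a 7-oxanorbornadiene to a furan.

The two structures differ at one position: C7 carries an ethoxy group, bonded through its oxygen, in the ethoxy member, and a benzene ring, bonded through a ring carbon and bearing fluorine on both positions meta to that link, in the 3,5-difluorophenyl member. The rest of the drawing is the same in the two reactants. Each reactant is a bicycle with C4 and C9 as bridgeheads, joined by three bridges: the ring oxygen, the alkene carbons C7 and C1, and the alkene carbons C6 and C5.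

In both reactions two bonds break, C9-C5 and C4-C6, and no pair of atoms becomes newly bonded. In the same step, C1-C7 drops to a single bond, and C7-C4 and C9-C1 each rise to a double bond. C6-C5, drawn double in the reactant, is the triple bond of the alkyne in the product. The ring oxygen stays bonded to C4 and to C9.

The varied group stands on C7, an atom in neither breaking bond. C7 is directly bonded to C4, which loses a bond, and lies two bonds from C9, which loses the other.

The products are ethyne, made of C5 and C6, and a furan whose five-membered ring holds the oxygen, C4, C7, C1 and C9. The furan keeps the varied group on C7.

One set of geometries, from B3LYP-D3(BJ)/def2-SVP, serves both kinds of energy, and the harmonic frequencies come from there too; the numbers compared are barriers at B3LYP-D3(BJ)/def2-SVP in the gas phase; two barriers that lie 1.0 kcal/mol or less apart count as too close to call; both members' barriers are counted from the reactant at its lowest located minimum; the free energies are for 298.15 K, each molecule taken as an ideal gas at 1 atm.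

The ethoxy member's barrier stands at 39.5 kcal/mol and the 3,5-difluorophenyl member's at 36.8 kcal/mol in electronic energy, a gap of 2.7 kcal/mol with the 3,5-difluorophenyl member as the lower.

The ethoxy member comes to a barrier of 35.8 kcal/mol in free energy, the 3,5-difluorophenyl member to one of 33.1 kcal/mol; the gap is 2.7 kcal/mol, and the lower barrier is the 3,5-difluorophenyl member's.

The barriers move by -3.7 kcal/mol for the ethoxy member and by -3.7 kcal/mol for the 3,5-difluorophenyl member between electronic energy and free energy: taken as the 3,5-difluorophenyl member's barrier less the ethoxy member's, the gap is -2.7 kcal/mol before the change and after, the same to the tenth.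

For the 202 pairs counted in this class, which 157 reactions make up, the sizes of the moves have these medians: 3.7 kcal/mol for a barrier, 0.2 kcal/mol for a gap; for eight of ten gaps the move is 0.5 kcal/mol or less; the order that is called in electronic energy, in 95 pairs, stands in free energy in 82, is turned round in none and is too close to call in 13; the count takes in this pair too.

Should a further pair of this class come up, the gap in free energy is usually found within 0.5 kcal/mol of the gap in electronic energy; a single barrier is another matter: its median move, 3.7 kcal/mol, is at least twice the gap's, 0.2 kcal/mol; none of these numbers says how accurate the harmonic treatment is.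

The gap of this pair moves by 0.0 kcal/mol, which lies within the 0.5 kcal/mol that covers eight cases of ten; the order of the two holds, with the 3,5-difluorophenyl member the lower in electronic energy as in free energy.

How often such an estimate holds was counted on some computed cases of the class; for further cases it may hold less often.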